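Start with the groups at the reacting atoms, straight off the drawing of `Cc1cc[n:7][c:6]([N:4]=[N+:3]=[N-:2])c1>>Cc1cc[n:7]2[c:6](c1)[n:4][n:3][n:2]2`. C6 carries the azide chain through N4, and the chain runs on to N3 and ends at N2. C6 is also a carbon of the pyridine ring, bonded to the ring nitrogen N7 on one side and to an unlabelled ring carbon bearing hydrogen on the other. N7 has no substituent: its two ring bonds go to C6 and to another unlabelled ring carbon. The methyl group stands on the ring carbon opposite N7, with one ring carbon between it and C6, and it is bonded to none of the reacting atoms. In the reactant, C6-N4 is drawn as a single bond, N4 is double-bonded to N3, and N3 is double-bonded to N2. The formal charges stand on the chain: plus on N3, minus on N2.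

As drawn, from left to right, this step is an azide-tetrazole ring closure.

Now the account of the step, bond by bond. N2, the end atom of the chain, gets joined to the ring nitrogen N7. N7-N2 forms, and it is the one new bond of the step. No bond breaks as drawn. N7 and N2 belong to the same molecule, so the closure happens inside it: one reactant, one product, with no atom added or lost.

Walk the loop of atoms: N7 to C6, C6 to N4, N4 to N3, N3 to N2, N2 back to N7. C6-N4 and N3-N2 stay in that loop as connections, with neither one made or lost.

The product is drawn with a five-membered ring fused to the six-membered ring of the starting pyridine. The two rings share the atoms C6 and N7. N7 now has three ring bonds, to C6, to N2 and to the unlabelled ring carbon. N4 sits between C6 and N3, and N3 between N4 and N2. The product is drawn with no formal charges. The methyl group stays on the same ring carbon.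

Counted from the minimum at the reactant end of the path, the energies are electronic, at B3LYP-D3(BJ)/def2-SVP in the gas phase; how far a bond has come is measured by the share made of its change in Wiberg bond order from end to end of the path. 20.3 kcal/mol up to the saddle point, +1.0 kcal/mol from end to end of the path. The saddle point has N7-N2 at 1.99 Å (bond order 0.44). The forming bond has come 36% of its way at the saddle point; the 382 steps of its class computed alike show a median of 36%, eight of ten between 23% and 39%: this step lies inside that span. These steps split at their median reaction energy, +0.9 kcal/mol: the half with the lower reaction energies has its saddle points at a median of 25%, the other half at 38%: in this class the bonds have come less far at the saddle points of the steps with the lower reaction energies; this step is of the half with the higher reaction energies. From class to class: of the 87 classes computed alike, the third whose median reaction energies are the most downhill (-107.9 kcal/mol to -31.5 kcal/mol) has its classes' saddle points at a median of 27%, the middle third 39%, the third at the uphill end (-9.5 kcal/mol to +39.7 kcal/mol) 51%; this step's class, at +0.9 kcal/mol, is of the last third; for related steps textbooks know this direction, the more downhill the earlier the saddle point, as the Hammond postulate. On a next step of this step's class allow for 13 points to either side of the class's median: eight of ten or more of its steps lie within that; less far the lower that next step's reaction energy. With the geometries unchanged, a better level, ωB97M-V/def2-TZVP, gives this step a reaction energy of -4.7 kcal/mol. In electronic energy the step is therefore downhill, not uphill. At ωB97M-V/def2-TZVP the median reaction energy for this step's class would be about -5 kcal/mol in place of +0.9 kcal/mol, so over half of the steps counted for it are downhill, not uphill.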